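Bonds to make in this reaction, `[N-:9]=[N+:2]=[O:4].CC(C)/[CH:5]=[CH:3]\C>>CC(C)[C@@H:5]1[N:9]=[N:2][O:4][C@@H:3]1C`, are O4-C3 and N9-C5. In the same step O4-N2 drops to a single bond and C3-C5 drops to a single bond. The step drawn here, read from left to right, is a 1,3-dipolar cycloaddition of nitrous oxide to an alkene.

Note to self on who is who. The three-atom partner runs N9, N2, O4, with N2 in the middle, a formal negative charge on N9 and a formal positive charge on N2. The alkene carbons are C3, which carries the methyl group, and C5, which carries the isopropyl group. So the oxygen ends up on the methyl-bearing carbon and the terminal nitrogen on the isopropyl-bearing carbon. The product has a five-membered ring of C5, N9, N2, O4 and C3, with no formal charges left. At the saddle point the reacting atoms form a ring of five atoms.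

The saddle point and the minima on both sides were optimised at B3LYP-D3(BJ)/def2-SVP; the other levels are single points on those geometries. What does each of those levels do to the barrier, and in which direction? How high is the barrier at each one? And what is the energy between the two sides at each? Here the level is B3LYP-D3(BJ)/def2-SVP in the gas phase, energies are told in electronic energy and a barrier is measured from the separated molecules, save where something else is named.

Shifts come ahead of the barriers in these notes. Keeping the functional and swapping the basis set, set against B3LYP-D3(BJ)/def2-SVP, B3LYP-D3(BJ)/6-31G(d)//B3LYP-D3(BJ)/def2-SVP lowers the barrier, counted from the separated molecules, by 2.2 kcal/mol; both barriers are in electronic energy in the gas phase. Changing both the functional and the basis set, set against B3LYP-D3(BJ)/def2-SVP, PBE0-D3(BJ)/def2-TZVP//B3LYP-D3(BJ)/def2-SVP raises the barrier, counted from the separated molecules, by 3.4 kcal/mol; both barriers are in electronic energy in the gas phase. Keeping that basis set for another functional, set against B3LYP-D3(BJ)/def2-SVP, ωB97M-V/def2-TZVP//B3LYP-D3(BJ)/def2-SVP raises the barrier, counted from the separated molecules, by 5.6 kcal/mol; both barriers are in electronic energy in the gas phase.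

Now the barriers, in the same order of levels. In the calculation, the geometry's own level carries a 23.0 kcal/mol barrier at B3LYP-D3(BJ)/def2-SVP in the gas phase, in electronic energy, above the separated molecules. The swapped basis set comes with a 20.8 kcal/mol barrier at B3LYP-D3(BJ)/6-31G(d)//B3LYP-D3(BJ)/def2-SVP in the gas phase, in electronic energy, above the separated molecules. The second functional, on its new basis set, shows a 26.4 kcal/mol barrier at PBE0-D3(BJ)/def2-TZVP//B3LYP-D3(BJ)/def2-SVP in the gas phase, in electronic energy, above the separated molecules. The third functional, on that same basis set, shows a 28.6 kcal/mol barrier at ωB97M-V/def2-TZVP//B3LYP-D3(BJ)/def2-SVP in the gas phase, in electronic energy, above the separated molecules.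

Last, the two ends of the path, again level by level. Between these minima the geometry's own level assigns a reaction energy of -9.4 kcal/mol at B3LYP-D3(BJ)/def2-SVP in the gas phase, in electronic energy, between the separate, relaxed molecules of the two sides. The swapped basis set assigns a reaction energy of -14.0 kcal/mol at B3LYP-D3(BJ)/6-31G(d)//B3LYP-D3(BJ)/def2-SVP in the gas phase, in electronic energy, between the separate, relaxed molecules of the two sides. The second functional assigns a reaction energy of -12.0 kcal/mol at PBE0-D3(BJ)/def2-TZVP//B3LYP-D3(BJ)/def2-SVP in the gas phase, in electronic energy, between the separate, relaxed molecules of the two sides. The third functional, closing the list, assigns a reaction energy of -14.3 kcal/mol at ωB97M-V/def2-TZVP//B3LYP-D3(BJ)/def2-SVP in the gas phase, in electronic energy, between the separate, relaxed molecules of the two sides.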